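Here is compound P: `COc1c[cH:6][c:4](-[c:8]2[c:2]([O:1]S(=O)(=O)C(F)(F)F)cc3c(C)cc(=O)oc3[cH:7]2)[c:3](OC)c1OC`. Start at the trifluoromethyl end and walk inward. A sulfonyl group leads to O1, and O1 sits on C2. C2 belongs to a benzene ring fused to a six-membered lactone, and that lactone carries a methyl group and a carbonyl. One step along from C2 is C8, and C8-C4 is the bond to watch. It runs out to a second benzene ring with three methoxy groups in a row.

Now compound Q: `Cc1c[cH:15][c:11](-[c:16]2[cH:9]ccc[c:13]2[O:14]Cc2ccc(F)cc2F)[n:12]1-[c:10]1ccc2nn[nH]c2c1`. Same walk, from the far end this time. A benzene ring with two fluorines leads through a methylene group to O14, and O14 sits on C13 of another benzene ring. Next door is C16, and C16-C11 runs to a five-membered pyrrole ring with a methyl group on the carbon beside N12. N12 holds C10 of a benzene ring fused to a five-membered ring with three nitrogens.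

OrbMol v2 (a neural network potential) produced energies and coordinates. Both calculations follow one path from a starting form to an end form drawn the same way. Each shows a rotation around the bond that joins two aromatic rings, by way of the flat form. What is alike at the moving part: each axis is a carbon-carbon bond between two aromatic rings, and each has a benzene ring on its oxygen side. What differs there: the partner ring is six-membered in compound P and five-membered in compound Q, where a ring nitrogen sits at the axis. The molecules differ in more than the groups next to the axis.

Take compound P first. Next to the axis of compound P, C3 bears a methoxy group, C6 bears a hydrogen, C2 bears a triflate oxygen and C7 bears a hydrogen. At the top C2 of compound P faces C6 and C7 faces C3. The twist of one ring against the other of compound P reads 6° at the top, against about 60° at the outset and about 50° at the finish. At the top, where C2 of compound P meets C6, O1···H6 is down to 2.06 Å. Keep an eye on the sulfonyl arm during the passage. C2-O1 of compound P turns as well on the way. Time for the energies. The measure is gas-phase electronic energy, from the starting form. The path climbs to a barrier of 11.5 kcal/mol for compound P. A single starting conformer stands behind each barrier. End minus start of compound P is 0.2 kcal/mol, too little to call one the lower. Worth noting where these energies come from. The potential was built to copy ωB97M-V/def2-TZVPD.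

On to compound Q. Around C16-C11 of compound Q, C13 bears an ether oxygen, C9 bears a hydrogen, N12 bears an aryl ring and C15 bears a hydrogen. At the top C13 of compound Q faces C15 and C9 faces N12. At the outset the twist about C16-C11 of compound Q is about 60°, at the top 1°, at the finish about 45°. Where C13 of compound Q passes C15, O14···H15 closes to 2.14 Å at the top. Watch the fused ring system on the nitrogen as well. A turn about N12-C10 of compound Q comes with the motion. The same climb gives a barrier of 5.4 kcal/mol for compound Q. The end of compound Q lies at 0.0 kcal/mol against the start, which counts as level. One way over the top was found for each molecule, and more may exist. Now set the two paths together. The barrier of compound P is 6.1 kcal/mol higher than that of compound Q.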